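In `[CH3:1][OH:7].CC(C)[CH:4]=[O:6]>>[CH2:1]=[O:7].CC(C)[CH2:4][OH:6]`, the reacting carbon C1 of the alcohol bears the hydroxyl oxygen O7 and three hydrogens, H1 among them, while the reacting carbon C4 of the aldehyde bears the carbonyl oxygen O6, one hydrogen and an isopropyl group. The step drawn here, read from left to right, is an uncatalysed transfer of two hydrogens from an alcohol to a carbonyl group. The alcohol `[CH3:1][OH:7]` is methanol, with a single carbon, so C1 has no carbon neighbour at all, and the hydrogen on O7 is H7. The aldehyde `CC(C)[CH:4]=[O:6]` is isobutyraldehyde: next to C4 stands a branched carbon carrying two methyl groups and one hydrogen, and O6 is a terminal oxygen joined to C4 by a double bond. The atoms that change their bonds are H1, H7, C1, O7, C4 and O6; the isopropyl group stays as drawn on both sides of the arrow. On the methanol side, H1-C1 breaks and O7-H7 breaks. On the aldehyde side, a new bond H1-C4 forms at the carbonyl carbon and a new bond H7-O6 forms at the carbonyl oxygen. Hydrogen H1 therefore passes from carbon to carbon and H7 from oxygen to oxygen. Between the heavy atoms, C1-O7 rises to a double bond and C4-O6 drops to a single bond. Every species drawn is neutral and contains no ring. The products are formaldehyde `[CH2:1]=[O:7]`, with a new carbonyl group at C1, and isobutanol `CC(C)[CH2:4][OH:6]`, with a new hydroxyl group at O6 and two hydrogens on C4. Geometries from B3LYP-D3(BJ)/def2-SVP; on them electronic energies in the gas phase, barriers from the separated molecules. This step's barrier reads 22.3 kcal/mol at B3LYP-D3(BJ)/def2-SVP and 26.7 kcal/mol at B3LYP-D3(BJ)/def2-TZVP, a move by +4.4 kcal/mol. Its class, 38 steps computed alike, has a median of +5.4 kcal/mol for that change, with eight of ten from +4.4 kcal/mol to +6.1 kcal/mol: this step lies at the lower edge of that span. A next step of this class computed alike: its barrier at B3LYP-D3(BJ)/def2-SVP plus the class's median, give or take 1.0 kcal/mol, is what to expect at B3LYP-D3(BJ)/def2-TZVP: it held in eight of ten or more of these steps. For this step too the sum came within the allowance: 27.7 kcal/mol, 1.0 kcal/mol from its barrier at B3LYP-D3(BJ)/def2-TZVP.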